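`O=c1o[cH:4][cH:1][cH:8][cH:7]1.C1CC1[CH:3]=[CH2:6]>>O=C1O[C@@H:4]2[CH:1]=[CH:8][C@H:7]1[C@@H:3](C1CC1)[CH2:6]2`

`O=c1o[cH:4][cH:1][cH:8][cH:7]1.CO[CH:3]=[CH2:6]>>CO[C@H:3]1[C@@H:7]2C(=O)O[C@@H:4]([CH:1]=[CH:8]2)[CH2:6]1`

As drawn, from left to right, either reaction is a Diels-Alder reaction of a 2-pyrone with an alkene.

Both reactions share one diene, the pyrone. Its six-membered ring holds the ring oxygen, the carbonyl carbon and the four carbons C4, C1, C8 and C7, which form the diene. C4 is bonded to the ring oxygen and C7 to the carbonyl carbon. Each partner is an alkene with a methylene end, C6, and a substituted end, C3. In both reactions two bonds form, C7-C3 and C4-C6, and no bond breaks as drawn. C3-C6 drops to a single bond, C1-C4 and C7-C8 each drop to a single bond, and C8-C1 rises to a double bond.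

The one change is the group on C3. In the cyclopropyl member, C3 carries a three-membered carbon ring, attached through one of its carbons. In the methoxy member, C3 carries a methoxy group, attached through its oxygen. C3 is thus itself an atom that gains a bond, and the group stands directly on it. Each product is a bridged bicyclic lactone: C4 and C7 are joined by three bridges of two atoms each, namely the ester unit, C1-C8 and C3-C6. The group stays on C3, next to the bridgehead C7.

The numbers compared are electronic energies at B3LYP-D3(BJ)/def2-SVP; the geometries come from the gas phase for both media; two barriers that lie 1.0 kcal/mol or less apart count as too close to call; both members' barriers are counted from the separated molecules. For the cyclopropyl member the barrier in the gas phase is 16.4 kcal/mol, for the methoxy member it is 15.6 kcal/mol; at 0.8 kcal/mol apart the two are too close to call. In a conductor-like polarizable continuum model of acetonitrile one finds a barrier of 16.5 kcal/mol for the cyclopropyl member and of 14.2 kcal/mol for the methoxy member: the two lie 2.3 kcal/mol apart, and the methoxy member has the lower barrier. Set against the gas phase, the conductor-like model of acetonitrile moves the cyclopropyl member's barrier by +0.1 kcal/mol and the methoxy member's by -1.4 kcal/mol; the gap between the two, counted as the methoxy member's barrier less the cyclopropyl member's, changes from -0.8 kcal/mol to -2.3 kcal/mol, by 1.5 kcal/mol. With 183 pairs of 132 reactions of this class counted, a barrier's move has a median size of 0.6 kcal/mol, a gap's move one of 0.6 kcal/mol, and eight of ten gaps move by no more than 1.2 kcal/mol; among the 132 pairs with a called gap in the gas phase the order is the same in the conductor-like model of acetonitrile for 114, the other way round for none and too close to call for 18; this pair is one of those counted. With a further pair of the class in view, the gap in the gas phase carries over to the conductor-like model of acetonitrile as it is, within 1.2 kcal/mol in eight cases of ten; a barrier's own median move, 0.6 kcal/mol, does not exceed a gap's 0.6 kcal/mol; how true the continuum model is lies outside these numbers. This pair's own move of the gap, 1.5 kcal/mol, lies beyond the 1.2 kcal/mol that covers eight cases of ten; in the gas phase the two are too close to call; in the conductor-like model of acetonitrile the methoxy member has the lower barrier.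

How often such an estimate holds was counted on some computed cases of the class; for further cases it may hold less often.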